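How high is the barrier when these two molecules meet, `F[C:3]([CH:1]=[CH2:7])=[CH2:5].CS[C:6]1=[CH:9]C(=O)C=CC1=O>>CS[C@@:6]12C(=O)C=CC(=O)[C@@H:9]1[CH2:7][CH:1]=[C:3](F)[CH2:5]2`, and how far have the new bonds come at the transition state?

First of all, the forecaster reasoned that the ring bearing two carbonyl groups should be strongly electron-poor, since both carbons of its reacting double bond should feel those groups by conjugation. Keep that thought in mind while we read the drawing together.

As drawn, from left to right, this step is a Diels-Alder reaction. Partner A is `[CH2:7]=[CH:1][C:3](=[CH2:5])F`, which bears C1, C3, C5 and C7, and partner B is `CS[C:6]1=[CH:9]C(=O)C=CC1=O`, which bears C6 and C9. C7 and C5 are the two end carbons of the chain in partner A, and the fluorine stands on the inner carbon C3. C6 and C9 are joined by the ring double bond of partner B that reacts. C6 bears the methylthio group and C9 bears a hydrogen. C7-C9 forms and C5-C6 forms, and a new ring of six atoms closes. In the product, C1-C3 rises to a double bond, while C7-C1, C3-C5 and C9-C6 each drop to a single bond.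

Now follow the forecaster's line from these structures. The forecaster reasoned that partner A should be a reasonable donor. It also reasoned that the fluorine on C3 should withdraw density inductively, and it judged that this should make partner A a somewhat weaker donor than the parent chain.

The two new bonds were expected to differ. The forecaster expected approach to the sulfur-bearing C6 to be harder, and it expected C5-C6 to trail for that reason. It reasoned that the sulfur substituent should push density onto C9 by conjugation, and that C9 should therefore bond first. The forecaster pictured a transition state with C7-C9 at a short distance and C5-C6 at a distinctly longer one.

For the height of the climb, the forecaster argued that the strong activation of the ring double bond should keep the barrier in check. It expected the sulfur-bearing carbon and the fluorine to push that barrier a little upward from the parent pair. The forecaster concluded that the transition state should count as central, since the short bond should already be substantially developed.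

Now to the calculation, beginning with the separated molecules. Between these two partners, the gap from the HOMO of partner A to the LUMO of partner B at B3LYP-D3(BJ)/def2-SVP, 3.0 eV, is smaller than the gap from the HOMO of partner B to the LUMO of partner A at B3LYP-D3(BJ)/def2-SVP, 5.3 eV.

Energies are given in electronic energy at M06-2X/def2-TZVP//B3LYP-D3(BJ)/def2-SVP in the gas phase and a barrier is counted from the separated molecules, unless something else is named. For the step from end to end, the calculation gives a reaction energy of -40.8 kcal/mol between the separate, relaxed molecules of the two sides, in electronic energy at M06-2X/def2-TZVP//B3LYP-D3(BJ)/def2-SVP in the gas phase. The climb to the saddle point comes out as a 14.5 kcal/mol barrier above the separated molecules, in electronic energy at M06-2X/def2-TZVP//B3LYP-D3(BJ)/def2-SVP in the gas phase. The blind forecast of 16.0 kcal/mol for the barrier in electronic energy above the separated molecules at M06-2X/def2-TZVP//B3LYP-D3(BJ)/def2-SVP in the gas phase proved 1.5 kcal/mol too high, which counts as a hit.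

Next, the geometry of that saddle point, one new bond at a time. The optimised structure has a C7-C9 distance of 1.97 Å at the transition state. The forecast of 2.10 Å for C7-C9 proved 0.13 Å too long, which counts as a hit. Turning to the bond at the sulfur-bearing carbon, the same structure has a C5-C6 distance of 2.67 Å. The forecast of 2.55 Å for C5-C6 proved 0.12 Å too short, which counts as a hit. For scale, the path ends with a C7-C9 distance of 1.55 Å at the product end of the path and a C5-C6 distance of 1.53 Å.

How far have the bonds come in electronic terms? By bond order is meant the Wiberg bond order in the IAO basis, by charge the IAO charge, at B3LYP-D3(BJ)/def2-SVP. In the computed structure, the bond order of C7-C9 at the transition state, 0.50, is larger than that of C5-C6, 0.18. Within partner A the saddle point shows C1-C3 with a bond order of 1.32 at the transition state, C7-C1 with a bond order of 1.37 and C3-C5 with a bond order of 1.53. The reacting bond of partner B appears as C9-C6 with a bond order of 1.33.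

Last comes the position of the saddle point along the path. C7-C9 stands at 51% of its change in bond order, and C5-C6 stands at 18% of its change in bond order. The two forming bonds have made 34% of their change in bond order on average. The blind forecast that the transition state would be central does not hold: the transition state is early.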